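Student: How high is the barrier of this step, and how much does the number depend on the level of theory?

Tutor: At the saddle point of `Clc1ccc([CH:8]=[N+:9]=[N-:3])cc1.C[C:4]#[C:2]c1ccco1>>C[C:4]1=[C:2](c2ccco2)[C@@H:8](c2ccc(Cl)cc2)[N:9]=[N:3]1`, the reacting atoms C8, N9, N3, C4 and C2 form a ring of five atoms. Let us walk round those atoms on the drawn structures. C8 carries the chlorophenyl ring and is bonded to N9, and N9 is bonded to the terminal N3. C2 and C4 are the two carbons of the triple bond: C2 bears the furan ring and C4 bears a methyl group. Two bonds form, C8-C2 and N3-C4. C8-N9 drops to a single bond. C2-C4 is drawn as a triple bond in the alkyne and as a double bond in the product.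

As drawn, from left to right, this step is a 1,3-dipolar cycloaddition of a diazo compound to an alkyne.

The saddle point and the minima on both sides were optimised at B3LYP-D3(BJ)/def2-SVP, the geometry's own level, and each other level we meet is a single point on those structures. That leaves three questions for us. How high does the saddle point stand above the two separated molecules? How much energy separates the two sides of the step? And what do both numbers come to when the same structures go to other levels?

Unless something else is named, an energy here is an electronic energy at B3LYP-D3(BJ)/def2-SVP in the gas phase and a barrier is counted from the separated molecules. For the climb to the saddle point, the calculation finds a barrier of 11.6 kcal/mol in electronic energy above the separated molecules at B3LYP-D3(BJ)/def2-SVP in the gas phase. The two sides of the step are separated by a reaction energy of -52.1 kcal/mol in electronic energy between the separate, relaxed molecules of the two sides at B3LYP-D3(BJ)/def2-SVP in the gas phase.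

Now we hold the structures as they are and change the level. What does the barrier come to at the first single point? The answer is a barrier of 14.9 kcal/mol in electronic energy above the separated molecules at M06-2X/6-311+G(d,p)//B3LYP-D3(BJ)/def2-SVP in the gas phase. For the two sides, this single point yields a reaction energy of -52.9 kcal/mol in electronic energy between the separate, relaxed molecules of the two sides at M06-2X/6-311+G(d,p)//B3LYP-D3(BJ)/def2-SVP in the gas phase. Set against B3LYP-D3(BJ)/def2-SVP, M06-2X/6-311+G(d,p)//B3LYP-D3(BJ)/def2-SVP raises the barrier, counted from the separated molecules, by 3.3 kcal/mol; both barriers are in electronic energy in the gas phase.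

On to the next single point. Here the step has a barrier of 17.9 kcal/mol in electronic energy above the separated molecules at M06-2X/def2-TZVP//B3LYP-D3(BJ)/def2-SVP in the gas phase. Its two sides stand apart by a reaction energy of -49.2 kcal/mol in electronic energy between the separate, relaxed molecules of the two sides at M06-2X/def2-TZVP//B3LYP-D3(BJ)/def2-SVP in the gas phase. Set against B3LYP-D3(BJ)/def2-SVP, M06-2X/def2-TZVP//B3LYP-D3(BJ)/def2-SVP raises the barrier, counted from the separated molecules, by 6.3 kcal/mol; both barriers are in electronic energy in the gas phase.

One more single point remains. What are the two numbers now? The climb comes out as a barrier of 15.0 kcal/mol in electronic energy above the separated molecules at ωB97M-V/def2-TZVP//B3LYP-D3(BJ)/def2-SVP in the gas phase. The two sides are separated by a reaction energy of -55.7 kcal/mol in electronic energy between the separate, relaxed molecules of the two sides at ωB97M-V/def2-TZVP//B3LYP-D3(BJ)/def2-SVP in the gas phase. Set against B3LYP-D3(BJ)/def2-SVP, ωB97M-V/def2-TZVP//B3LYP-D3(BJ)/def2-SVP raises the barrier, counted from the separated molecules, by 3.4 kcal/mol; both barriers are in electronic energy in the gas phase.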